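Bonds to break in `C1CC1[C@@H:7]1[CH:1]=[CH:5][CH2:8][N:2]=[N:3]1>>C1CC1/[CH:7]=[CH:1]/[CH:5]=[CH2:8].[N:3]#[N:2]`: C7-N3 and C8-N2, the two carbon-nitrogen bonds of the ring. As drawn, from left to right, this step is a retro-Diels-Alder loss of dinitrogen from a 3,6-dihydropyridazine to a diene.

The reactant `[CH:5]1=[CH:1][C@@H:7](C2CC2)[N:3]=[N:2][CH2:8]1` is a six-membered ring of C7, C1, C5, C8, N2 and N3, joined in that order, with N3 bonded back to C7. It holds two double bonds, C1-C5 between two carbons and N2-N3 between the two nitrogens, and C7 and C8 are the two saturated ring carbons that link them. C7 bears the cyclopropyl group and one hydrogen, and it is a stereocentre as drawn. C8 is a methylene carbon with two hydrogens. C1 and C5 bear one hydrogen each. N2 and N3 carry no substituent: each is bonded to one ring carbon and to the other nitrogen. The two bonds to break therefore differ as drawn, C7-N3 at the substituted carbon and C8-N2 at the methylene carbon.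

All six ring atoms sit on a bond that changes. C7-N3 breaks and C8-N2 breaks, which opens the ring and separates the carbon part from the nitrogen part. C7-C1 rises to a double bond, C5-C8 rises to a double bond, and C1-C5 drops to a single bond. The cyclopropyl group stays on C7 with its three-membered ring as drawn, and every hydrogen stays on its carbon.

One molecule gives two. The diene `[CH2:8]=[CH:5]/[CH:1]=[CH:7]/C1CC1` is an open chain of four carbons, new in having no stereocentre at C7: the double bond at C7 is drawn trans, and C8 is now a terminal methylene end. The two nitrogens, now bonded to each other alone, make up dinitrogen, `[N:3]#[N:2]`, with a triple bond at N2-N3.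

Counted from the reactant at its lowest located minimum; in this class one molecule passes through the saddle point; all at B3LYP-D3(BJ)/def2-SVP, geometries and harmonic frequencies too, as an ideal gas at 298.15 K and 1 atm. Added here are the changes in zero-point energy and thermal enthalpy and the entropy term, which is minus the temperature times the change in entropy. The barrier goes from 7.7 kcal/mol in electronic energy to 6.0 kcal/mol in free energy: by -1.7 kcal/mol. By itself the entropy term is -0.3 kcal/mol: on one molecule's way to the saddle point, translation and nearly all rotation stay as they were. Over 337 counted reactions of the class: a median of -1.9 kcal/mol, -2.3 kcal/mol to -1.3 kcal/mol for four in five; here it lies inside that range. Taking 1.9 kcal/mol off the electronic barrier of each of these reactions gave the one in free energy to within 0.6 kcal/mol in at least four cases in five: the margin to keep. Here: 7.7 kcal/mol less 1.9 kcal/mol leaves 5.8 kcal/mol, against 6.0 kcal/mol computed: 0.2 kcal/mol apart, inside the margin.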